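The groups at the reacting atoms can be read from the reaction as drawn: `COC(=O)C[N+:2](=[CH2:1])[O-:4].C[C:7]#[CH:3]>>COC(=O)C[N:2]1[CH2:1][C:7](C)=[CH:3][O:4]1`. As drawn, from left to right, this step is a 1,3-dipolar cycloaddition of a nitrone to an alkyne.

On the nitrone side, C1 is a methylene end: it carries two hydrogens and is joined by a double bond to N2. N2 bears a formal positive charge. O4, joined to N2 by a single bond, bears a formal negative charge. The third substituent on N2 is a methylene group, and that methylene carries the methyl ester. The ester group therefore stands one carbon away from N2, and none of its atoms is among the reacting atoms.

The other partner is propyne, with a triple bond between C7 and C3. C3 is the terminal carbon and carries one hydrogen, while C7 carries the methyl group.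

Two bonds form, and each joins one end of the nitrone unit to one alkyne carbon. C1-C7 links the methylene end to the carbon that bears the methyl group. O4-C3 links the oxygen to the carbon that bears the hydrogen. C1-N2 drops to a single bond, and the link between C7 and C3, triple as drawn in the alkyne, is a double bond in the product.

The new ring of the product has five atoms: O4, N2, C1, C7 and C3. In it N2 and O4 are neutral as drawn, C1 is a ring methylene, C7 bears the methyl group, C3 bears its hydrogen, and N2 bears the methylene with the ester group.

Electronic energies in the gas phase, barriers from the separated molecules; both levels on geometries from B3LYP-D3(BJ)/def2-SVP. The barrier of this step: 15.8 kcal/mol at B3LYP/def2-SVP; 7.6 kcal/mol at B3LYP-D3(BJ)/def2-SVP; the move, -8.2 kcal/mol. Over 194 steps of the class, computed alike, that change has a median of -7.7 kcal/mol; its middle eight tenths run from -9.1 kcal/mol to -6.1 kcal/mol: this step lies inside that span. Add the class's median to a barrier at B3LYP/def2-SVP: in eight of ten or more of these steps the sum lay within 1.6 kcal/mol of the barrier at B3LYP-D3(BJ)/def2-SVP; on a next step of the class allow for as much. For this step the sum is 8.1 kcal/mol and the barrier at B3LYP-D3(BJ)/def2-SVP 7.6 kcal/mol: 0.5 kcal/mol apart, within the allowance.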